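The ethoxycarbonyl member: `CCOC(=O)[C:5]1=[C:3](c2ccccc2)[O:9][C:10](=[O:4])[C:8]1=[O:1]>>CCOC(=O)[C:5]([C:3](c1ccccc1)=[O:9])=[C:8]=[O:1].[C-:10]#[O+:4]`

The fluoro member: `F[C:5]1=[C:3](c2ccccc2)[O:9][C:10](=[O:4])[C:8]1=[O:1]>>[O+:4]#[C-:10].F[C:5]([C:3](c1ccccc1)=[O:9])=[C:8]=[O:1]`

The two reactions shown share their class: either one, taken from left to right as drawn, is a loss of carbon monoxide from a furan-2,3-dione to an alpha-oxoketene.

One change separates the two structures: where the ethoxycarbonyl member has an ethoxycarbonyl group on C5, the fluoro member has a fluorine atom. The labels are the same in both, which lets me write the bonds down once. Left-hand side of each reaction: one molecule, a five-membered ring carrying a phenyl group. Going round it: C3, O9, C10, C8, C5, back to C3, with the phenyl group on C3 and carbonyl oxygens O4 on C10 and O1 on C8. Right-hand side: two molecules. One is carbon monoxide, made of C10 and O4. The other is an alpha-oxoketene, where C5 carries C3 as a phenyl ketone and is joined to C8, with O1 at the end of the ketene unit. Two bonds break, O9-C10 and C10-C8, and the ring is gone with them. No new bond joins atoms that were unbonded on the left-hand side. In the drawing, O9-C3 rises to a double bond and C8-C5 rises to a double bond. C10-O4 rises to a triple bond, and C5-C3 drops to a single bond. Now the changed group: it sits directly on C5, an atom whose own bonds change, and next to C8, one end of the broken C10-C8. On the left-hand side C5 is a ring atom; on the right-hand side it is the carbon between the ketone C3 and the ketene C8.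

Lower means further towards the negative; at 1.0 kcal/mol or less apart, two reaction energies are too close to call; what is compared throughout is the electronic reaction energy at B3LYP-D3(BJ)/def2-SVP; a reaction energy is, for both members, the difference between the separate, relaxed molecules of the two sides, left-hand side subtracted from right-hand side; reactants and products keep their gas-phase structures, and the solvent model is applied to these in a single-point calculation.

In the gas phase the ethoxycarbonyl member shows a reaction energy of 22.0 kcal/mol, the fluoro member one of 31.6 kcal/mol: the ethoxycarbonyl member is lower in reaction energy by 9.6 kcal/mol.

In a conductor-like polarizable continuum model of acetonitrile, 23.1 kcal/mol is computed as the reaction energy of the ethoxycarbonyl member, 33.8 kcal/mol as that of the fluoro member: the ethoxycarbonyl member is lower in reaction energy by 10.7 kcal/mol.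

The difference, the fluoro member's reaction energy less the ethoxycarbonyl member's, is what a formal exchange would cost or give: the fluoro member's reaction forwards together with the ethoxycarbonyl member's backwards.

From the gas phase to the conductor-like model of acetonitrile, +1.1 kcal/mol is the shift of the ethoxycarbonyl member's reaction energy and +2.2 kcal/mol that of the fluoro member's: the difference goes from +9.6 kcal/mol to +10.7 kcal/mol, a change of 1.1 kcal/mol.

From 235 reactions of this class 341 pairs were formed and counted: signs aside, the median is 1.7 kcal/mol for a reaction energy's shift and 0.4 kcal/mol for a difference's change, and 1.0 kcal/mol bounds the change in eight pairs out of ten; ranking is possible in the gas phase for 196 pairs: in the conductor-like model of acetonitrile the ranking comes out the same in 185, opposite in 1, too close to call in 10; this pair is part of that count.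

For a pair of the class that was not counted, the difference in the gas phase serves as the estimate in the conductor-like model of acetonitrile, to within 1.0 kcal/mol eight times out of ten; the lower member stays the lower in 185 of 196 pairs that can be ranked; single reaction energies are shifted at least twice as much, 1.7 kcal/mol against 0.4 kcal/mol in the median; agreement between the two settings is counted; the accuracy of the continuum model is a separate matter.

This pair's own difference changes by 1.1 kcal/mol between the two settings, outside the rule's 1.0 kcal/mol; in the gas phase as in the conductor-like model of acetonitrile, the lower reaction energy belongs to the ethoxycarbonyl member.

How often such an estimate holds was counted on some computed cases of the class; for further cases it may hold less often.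

The gas-phase reaction energies are better taken from ωB97M-V/def2-TZVP, which on the same geometries gives +12.2 kcal/mol for the ethoxycarbonyl member and +23.7 kcal/mol for the fluoro member.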